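`C=C[C:7]#[N+:4][O-:3].C[C:5]1=[CH:9]CCC1=O`

Which bonds have to be made and broken around C7, C5, O3 and C9 in this reaction, `C=C[C:7]#[N+:4][O-:3].C[C:5]1=[CH:9]CCC1=O>>C=C[C:7]1=[N:4][O:3][C@H:9]2CCC(=O)[C@@:5]12C`? As drawn, from left to right, this step is a 1,3-dipolar cycloaddition of a nitrile oxide to an alkene. Two bonds form, C7-C5 and O3-C9, and none breaks. What are the two molecules? The one on the left is a nitrile oxide: C7 carries a vinyl group and is triply bonded to N4, N4 has a formal positive charge, and O3, bonded to N4, has a formal negative charge. The other is a cyclic enone, a five-membered ring ketone with its double bond between C5 and C9. What sits at these two alkene carbons? C5 carries the methyl group and is bonded to the carbonyl carbon; C9 carries one hydrogen and is bonded to a ring methylene. In the product C7-N4 is drawn as a double bond, C5-C9 drops to a single bond, and the formal charges are gone. The new five-membered ring runs C7, N4, O3, C9, C5 and shares C5-C9 with the carbocycle; C5 and C9 are drawn as stereocentres.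

As its zero a barrier has the separated molecules; nothing was optimised in a solvent model: the gas-phase geometries are kept, and the energy in such a model is computed on them as they are; the barriers told here are electronic energies, all at B3LYP-D3(BJ)/def2-SVP. For this step a barrier of 7.8 kcal/mol in the gas phase stands beside one of 10.6 kcal/mol in a conductor-like polarizable continuum model of acetonitrile: the change of medium shifts the barrier by +2.8 kcal/mol. In the class as counted, 1,540 steps, the same change of medium shifts the barrier by +1.6 kcal/mol in the median, and by +0.8 kcal/mol to +3.0 kcal/mol in eight of ten; this step is one of the counted; it lies within that span. When a further step of the class is taken up, to get the barrier in the conductor-like model of acetonitrile, add 1.6 kcal/mol to the one in the gas phase, the margin being 1.4 kcal/mol, the farthest that the span runs from its median; no error of a continuum model is in that margin, only the spread of the shift; with 1.4 kcal/mol of margin on 1.6 kcal/mol, eight cases of ten share the sign of the shift, while its size runs from +0.8 kcal/mol to +3.0 kcal/mol. Worked through for this step, 7.8 kcal/mol plus 1.6 kcal/mol equals 9.4 kcal/mol; the calculation in the conductor-like model of acetonitrile gives 10.6 kcal/mol, and that leaves 1.2 kcal/mol, inside the margin; with nothing added the gap would be 2.8 kcal/mol.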